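Which bonds have to be made and which broken, and between which labelled atoms, in `COC(=O)[c:3]1c(=O)o[cH:2][cH:1][cH:8]1.c1coc([CH:6]=[CH2:5])n1>>COC(=O)[C@:3]12C(=O)O[C@H:2]([CH:1]=[CH:8]1)[CH2:5][C@@H:6]2c1ncco1`? As drawn, from left to right, this step is a Diels-Alder reaction of a 2-pyrone with an alkene. Take the left-hand molecule. It is a six-membered ring of five carbons and one oxygen: the ring oxygen links the lactone carbonyl carbon to C2, and C2, C1, C8 and C3 run on round to that same carbonyl carbon. C3 carries a methyl ester group, while C2, C1 and C8 carry one hydrogen each. As drawn, the double bonds of the diene lie at C3-C8 and C1-C2. And the partner? Its alkene has C5 as a methylene end, and C6 carries one hydrogen and an oxazole ring, attached through the ring carbon between nitrogen and oxygen. Now the changes. Two new bonds join the molecules: C3-C6 forms, and C2-C5 forms. What gets broken? Three double bonds give way: C3-C8 drops to a single bond, C1-C2 drops to a single bond, and C6-C5 drops to a single bond. C8-C1 rises to a double bond. What is new in the product? A six-membered ring of carbons runs through C3, C8, C1, C2, C5 and C6, and the lactone unit bridges C3 and C2. C3 now bears four carbons and no hydrogen, C2 bears C5 beside its oxygen, and C6 bears C3 beside its oxazole ring. One level throughout, B3LYP-D3(BJ)/def2-SVP, geometries and harmonic frequencies included; 298.15 K, ideal gases at 1 atm each; in this class two molecules meet at the saddle point; each barrier is taken from the separated molecules. The Gibbs free energy of activation is the electronic barrier plus the changes in zero-point energy and thermal enthalpy, plus the entropy term, which is minus the temperature times the change in entropy. In free energy the barrier of this step reads 24.1 kcal/mol, in electronic energy 8.7 kcal/mol: they differ by the correction, +15.4 kcal/mol. Taken alone the entropy term amounts to +14.7 kcal/mol; joining two freely moving molecules into one unit at the saddle point trades translation and rotation for vibration. Over 180 counted steps of the class: a median correction of +15.5 kcal/mol, +14.8 kcal/mol to +16.3 kcal/mol for four in five; this step's correction lies inside that range. An estimate for a further step of the class: its electronic barrier and 15.5 kcal/mol on top, give or take 0.8 kcal/mol; at least four counted steps in five bear that out. Tried on this step: 8.7 kcal/mol and 15.5 kcal/mol add up to 24.2 kcal/mol; the calculation gives 24.1 kcal/mol: 0.1 kcal/mol off, inside the margin.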